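Study notes, read from the drawing first. The ring of `C[C:2]1=[C:9](c2ccc(F)cc2)[CH2:3][C:7](=O)[O:4][CH2:5]1` has six atoms. C2 carries a methyl group and C9 a fluorophenyl group, and these two carbons share the ring double bond. Beside them stand two methylene carbons: C3, attached to the carbonyl carbon C7, and C5, attached to the ring oxygen O4. The whole reaction: `C[C:2]1=[C:9](c2ccc(F)cc2)[CH2:3][C:7](=O)[O:4][CH2:5]1>>C[C:2]([C:9](c1ccc(F)cc1)=[CH2:3])=[CH2:5].O=[C:7]=[O:4]`. The step drawn here, read from left to right, is a retro-hetero-Diels-Alder loss of carbon dioxide from a 3,6-dihydro-2-pyranone to a diene.

Bond by bond: C3-C7 and C5-O4 break, and C2-C9 drops to a single bond. C3-C9, C2-C5 and O4-C7 each rise to a double bond.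

The forecaster reasoned that two sigma bonds would stretch at once, with little new bonding to compensate until late. It thought the aryl and methyl groups would have a modest effect, since neither stands at a breaking bond. On the energy balance, the forecaster reasoned that the step would trade two single bonds and an ester carbonyl for the two strong double bonds of carbon dioxide and a conjugated diene. It concluded that the products should be bonded nearly as well as the ring, and that the balance should be close to even and slightly downhill.

How high does the saddle point stand? Unless something else is named, an energy here is an electronic energy at ωB97M-V/def2-TZVP on geometries from B3LYP-D3(BJ)/def2-SVP in the gas phase, and a barrier is counted from the reactant at its lowest located minimum. The calculation gives a 43.8 kcal/mol barrier in electronic energy above the reactant at its lowest located minimum at ωB97M-V/def2-TZVP//B3LYP-D3(BJ)/def2-SVP in the gas phase. For the height of the climb, the blind forecast of 41.0 kcal/mol for the barrier in electronic energy above the reactant at its lowest located minimum at ωB97M-V/def2-TZVP//B3LYP-D3(BJ)/def2-SVP in the gas phase lies 2.8 kcal/mol under the calculated value.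

The count can also start elsewhere. Taking the end of the path as the zero yields a 43.7 kcal/mol barrier in electronic energy above the minimum at the reactant end of the path at ωB97M-V/def2-TZVP//B3LYP-D3(BJ)/def2-SVP in the gas phase.

Next, the same geometries under other methods. On the geometries optimised at B3LYP-D3(BJ)/def2-SVP, the saddle point's and those of the minima on both sides, the barrier in electronic energy above the reactant at its lowest located minimum in the gas phase comes to 37.7 kcal/mol at B3LYP-D3(BJ)/def2-SVP, 34.9 kcal/mol at B3LYP-D3(BJ)/def2-TZVP, 44.4 kcal/mol at M06-2X/6-311+G(d,p) and 43.8 kcal/mol at ωB97M-V/def2-TZVP. Going from B3LYP-D3(BJ)/def2-SVP to B3LYP-D3(BJ)/def2-TZVP//B3LYP-D3(BJ)/def2-SVP, in electronic energy in the gas phase, lowers the barrier, counted from the reactant at its lowest located minimum, by 2.8 kcal/mol. In the other direction, going from B3LYP-D3(BJ)/def2-SVP to M06-2X/6-311+G(d,p)//B3LYP-D3(BJ)/def2-SVP, in electronic energy in the gas phase, raises the barrier, counted from the reactant at its lowest located minimum, by 6.7 kcal/mol.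

Solvent shifts come last. Going from the gas phase to a conductor-like polarizable continuum model of acetonitrile at B3LYP-D3(BJ)/def2-SVP, in electronic energy, lowers the barrier, counted from the reactant at its lowest located minimum, by 2.5 kcal/mol, and going from the gas phase to the SMD (solvation model based on density) continuum model of acetonitrile at B3LYP-D3(BJ)/def2-SVP, in electronic energy, lowers the barrier, counted from the reactant at its lowest located minimum, by 1.3 kcal/mol. Going from the gas phase to a conductor-like polarizable continuum model of toluene at B3LYP-D3(BJ)/def2-SVP, in electronic energy, lowers the barrier, counted from the reactant at its lowest located minimum, by 1.2 kcal/mol, and going from the gas phase to the SMD (solvation model based on density) continuum model of toluene at B3LYP-D3(BJ)/def2-SVP, in electronic energy, moves the barrier, counted from the reactant at its lowest located minimum, by 0.2 kcal/mol, which counts as about the same.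

Now where the step leads. The path closes with a reaction energy of 0.1 kcal/mol in electronic energy between the minima at the two ends of the path at ωB97M-V/def2-TZVP//B3LYP-D3(BJ)/def2-SVP in the gas phase. Its two ends also show a reaction energy of -0.4 kcal/mol in electronic energy between the minima at the two ends of the path at B3LYP-D3(BJ)/def2-SVP in the gas phase. The separated products come out with a reaction energy of 2.8 kcal/mol in electronic energy between the separate, relaxed molecules of the two sides at ωB97M-V/def2-TZVP//B3LYP-D3(BJ)/def2-SVP in the gas phase. The blind forecast of -4.0 kcal/mol for the reaction energy in electronic energy between the separate, relaxed molecules of the two sides at ωB97M-V/def2-TZVP//B3LYP-D3(BJ)/def2-SVP in the gas phase lies 6.8 kcal/mol under the calculated value.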